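I start from the drawing: `C[C:2](=O)[O:4]/[CH:9]=[N:1]/CC#N>>C[C:2](=O)[N:1](CC#N)[CH:9]=[O:4]`. The forecaster thought of N1 attacking the acetyl carbon C2. The step drawn here, read from left to right, is a Mumm rearrangement.

I read the drawing atom by atom. C2 carries a methyl group and a carbonyl oxygen. O4 bridges C2 and C9. C9 carries one hydrogen and a double bond to N1. N1 carries the cyanomethyl group, which ends in a cyano group. Now the changes. N1-C2 forms. O4-C2 breaks. C9-N1 drops to a single bond. C9-O4 rises to a double bond. The acetyl group moves from oxygen to nitrogen, and C9 ends as a formyl carbon.

How hard should that be? The forecaster pictured a cyclic transition state through N1, C9, O4 and C2. It reasoned that the trajectory of attack would be poor. The forecaster judged that the acyl-oxygen bond would be not especially weak. It reasoned that the cyanomethyl group would lower the nucleophilicity of N1. The forecaster concluded that a concerted path with no catalyst should still be surmountable. It guessed one figure for the barrier.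

And the saddle point? The forecaster expected the product to be more stable than the reactant, and it reasoned that this would pull the transition state toward the reactant side. The forecaster reasoned that C2 would pass through a near-tetrahedral arrangement, and it expected both partial bonds to be substantially developed at the saddle point. It guessed a partial-bond length for each of N1-C2 and O4-C2. It concluded that the transition state would be central.

Now I go to the calculation. My plan is fixed: saddle, lengths, height, balance, then how far the bonds have come.

The saddle point comes with a single imaginary frequency of 359i cm-1.

I take the new bond. It comes out with N1-C2 measuring 1.43 Å at the product end of the path. The optimised structure has N1-C2 measuring 1.95 Å at the transition state. The forecast of 1.72 Å for N1-C2 came out 0.23 Å too short.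

Now the bond that goes. I find O4-C2 measuring 1.41 Å at the reactant end of the path. It then stands at O4-C2 measuring 1.85 Å at the transition state. The forecast of 1.80 Å for O4-C2 came out 0.05 Å too short, which counts as a hit.

Next, the height. Barriers are counted from the reactant at its lowest located minimum; unless something else is named they are given in electronic energy with zero-point energy, in the gas phase, at ωB97M-V/def2-TZVP//B3LYP-D3(BJ)/def2-SVP. The climb comes out as a 24.3 kcal/mol barrier in electronic energy with zero-point energy above the reactant at its lowest located minimum at ωB97M-V/def2-TZVP//B3LYP-D3(BJ)/def2-SVP in the gas phase. The blind forecast of 30.0 kcal/mol for the barrier in electronic energy with zero-point energy above the reactant at its lowest located minimum at ωB97M-V/def2-TZVP//B3LYP-D3(BJ)/def2-SVP in the gas phase came out 5.7 kcal/mol too high.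

Then the balance of the whole step. The calculation has a reaction energy in electronic energy with zero-point energy between the separate, relaxed molecules of the two sides at ωB97M-V/def2-TZVP//B3LYP-D3(BJ)/def2-SVP in the gas phase that comes to -14.2 kcal/mol.

One question remains: how far has each bond come? The charges are IAO charges and the bond orders are of Wiberg's kind, in the IAO basis, at B3LYP-D3(BJ)/def2-SVP. The two drawn bonds stand at an N1-C2 bond order of 0.38 at the transition state and an O4-C2 bond order of 0.40. The two bonds at C9 stand at a C9-O4 bond order of 1.39 and a C9-N1 bond order of 1.54.

I check the atoms too. O4 sits on the breaking bond. I find O4 with a charge of -0.31 e at the reactant end of the path, and then O4 with a charge of -0.43 e at the transition state. N1 sits on the forming bond. I find N1 with a charge of -0.33 e at the reactant end of the path, and then N1 with a charge of -0.31 e at the transition state.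

The imaginary mode is next. N1-C2 makes up 38% of the stretching of the two forming and breaking bonds in the imaginary mode, and O4-C2 makes up 62% of the stretching of the two forming and breaking bonds in the imaginary mode.

Now the progress of each bond. N1-C2 has made 36% of its change in bond order at the transition state, and O4-C2 has made 57% of its change in bond order. On average the two forming and breaking bonds stand at 47% of their change in bond order. The blind forecast that the transition state would be central holds: the transition state is central.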